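In the drawn reaction, `CC(=O)/[CH:9]=[N+:5](/C)[O-:4].FC(F)(F)[C:2]#[C:3]C(F)(F)F>>CC(=O)[C@@H:9]1[N:5](C)[O:4][C:3](C(F)(F)F)=[C:2]1C(F)(F)F`, the left-hand molecule carries a hydrogen atom and an acetyl group on C9, and a methyl group and O4 on N5, while a trifluoromethyl group sits on each of C2 and C3 in its partner. As drawn, from left to right, this step is a 1,3-dipolar cycloaddition of a nitrone to an alkyne. The nitrone holds its three reacting atoms in an open chain, C9, N5 and O4. C9 is joined to N5 by a double bond; N5 carries a formal positive charge, and O4, bonded to N5 alone, carries a formal negative charge. The alkyne is a chain of four carbons whose two inner atoms, C2 and C3, share the triple bond. Its two ends bear the same group, and only the labels tell C2 from C3. The product side is one molecule. C9-C2 forms between the carbon end of the nitrone and C2, and O4-C3 forms between the oxygen end and C3. C9-N5 drops to a single bond, and C2-C3, a triple bond in the alkyne, is drawn as a double bond in the product. As drawn, no pair of atoms bonded on the left stands unbonded on the right. The product contains a five-membered ring in the sequence C9, N5, O4, C3, C2, with nitrogen and oxygen as neighbours. Both formal charges are gone. C9 has four different substituents in the product, namely hydrogen, the acetyl group, N5 and C2, and the drawing gives that carbon one defined configuration. The comparison is of electronic energies in the gas phase; reaction energies are differences between the separate, relaxed molecules of the two sides; only the level of the energy changes: the geometries are those of B3LYP-D3(BJ)/def2-SVP. This step's reaction energy is -44.6 kcal/mol at B3LYP/def2-SVP and -53.4 kcal/mol at B3LYP-D3(BJ)/def2-SVP: a shift of -8.8 kcal/mol. For this class (416 counted steps), shifts run from -8.7 kcal/mol to -5.4 kcal/mol in eight cases of ten, with a median of -6.9 kcal/mol; this step, one of those counted, lies under that span. On a further step of the class, take 6.9 kcal/mol off the value at B3LYP/def2-SVP, and the result estimates its reaction energy at B3LYP-D3(BJ)/def2-SVP; the margin is 1.8 kcal/mol, as far as that span reaches from the median; it is the shift's spread that the margin measures: how near either level comes to the true value is another matter. This step by the rule: -44.6 kcal/mol less 6.9 kcal/mol comes to -51.5 kcal/mol, against -53.4 kcal/mol at B3LYP-D3(BJ)/def2-SVP; 1.9 kcal/mol apart, outside the margin.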